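`[N-:1]=[N+:2]=[O:9].CCOC(=O)[C:6]1=[CH:8]CCCC1>>CCOC(=O)[C@@:6]12CCCC[C@@H:8]1[N:1]=[N:2][O:9]2`

`[N-:1]=[N+:2]=[O:9].CCC[C:6]1=[CH:8]CCCC1>>CCC[C@:6]12CCCC[C@H:8]1[N:1]=[N:2][O:9]2`

As drawn, from left to right, either reaction is a 1,3-dipolar cycloaddition of nitrous oxide to an alkene.

Both reactions use the same reagent, nitrous oxide: a chain of three atoms, N1, N2 and O9, drawn with a negative charge on N1 and a positive charge on N2. Both alkenes are cyclohexenes with the ring double bond between C6 and C8. C8 carries one hydrogen and C6 carries a substituent. In both reactions O9-C6 forms and N1-C8 forms, in the same step. C6-C8 drops to a single bond and O9-N2 drops to a single bond, and as drawn no bond breaks outright.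

The one change is the group on C6. The ethoxycarbonyl member has an ethyl ester there, attached through its carbonyl carbon. The propyl member has a straight chain of three carbons there. Either way, the group stands directly on an atom that gains a bond, here to O9.

The products are bicyclic. The six-membered carbon ring shares C6 and C8 with a new five-membered ring made up of C6, O9, N2, N1 and C8, with N1 and N2 joined by a double bond as drawn. In each product C6 is a quaternary carbon bearing the group, and C8 still has its hydrogen.

No structure is optimised anew for the other kind of energy: geometries and harmonic frequencies are those of B3LYP-D3(BJ)/def2-SVP; a gap is called only where it is larger than 1.0 kcal/mol; the level and the medium stay the same throughout: B3LYP-D3(BJ)/def2-SVP, in the gas phase; the two barriers have the same kind of zero: the separated molecules; 298.15 K and 1 atm, ideal gas, are the conditions of the free energies; from two separated molecules a barrier in free energy also counts the free motion that is lost when the two move as one at the saddle point, which the electronic energy leaves out.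

In electronic energy one finds a barrier of 25.3 kcal/mol for the ethoxycarbonyl member and of 23.2 kcal/mol for the propyl member; the propyl member's is the lower by 2.1 kcal/mol.

In free energy the calculation gives 37.2 kcal/mol for the ethoxycarbonyl member and 35.2 kcal/mol for the propyl member; the propyl member's is the lower by 2.0 kcal/mol.

The change from electronic energy to free energy moves the ethoxycarbonyl member's barrier by +11.9 kcal/mol and the propyl member's by +12.0 kcal/mol; with its sign, as the propyl member's barrier less the ethoxycarbonyl member's, the gap reads -2.1 kcal/mol and then -2.0 kcal/mol: a move of 0.1 kcal/mol.

Taking the counted pairs of the class together, 214 pairs of 201 reactions, the median size of a barrier's move is 12.1 kcal/mol, that of a gap's move 0.3 kcal/mol; 0.7 kcal/mol or less is the move of eight gaps in ten; 120 of the pairs have a gap that is called in electronic energy: in free energy the order is kept in 103 of these, turned round in none and too close to call in 17; this pair is one of those counted.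

With a further pair of the class in view, the gap in electronic energy stands for the gap in free energy, give or take 0.7 kcal/mol in eight cases of ten; the barriers themselves move at least twice as far: 12.1 kcal/mol in the median against 0.3 kcal/mol; what is counted is what the change of the kind of energy does to a pair's gap, not the error of the harmonic treatment.

Here the gap moves by 0.1 kcal/mol, which is within the allowance of 0.7 kcal/mol; the propyl member has the lower barrier in electronic energy and in free energy alike: the order holds.

How often such an estimate holds was counted on some computed cases of the class; for further cases it may hold less often.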